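Which bonds change in the step `[CH2:8]1[C@@H](O[C@@H]([C@H:3]1[O:7][C:5](C)=[O:6])OCCC)n1c(=O)[nH]c(=O)c(c1)C>>c1(C)cn(c(=O)[nH]c1=O)[C@@H]1O[C@@H]([CH:3]=[CH:8]1)OCCC.[O:7]=[C:5](C)[OH:6]`, and what do its transition state and its energies look like?

O6-H8 forms, C3-O7 breaks and C8-H8 breaks. This is a loss of acetic acid from an acetate. The drawn structures show further changes: C5-O6 turns into a single bond, O7-C5 rises to a double bond, and C8-C3 turns into a double bond.

What sits on and next to these atoms? The reactant carries a five-membered ring with one oxygen in it, and a six-membered ring with two nitrogens, attached through one of them. C3 and C8 are neighbouring members of the five-membered ring. C3 bears O7 of the acetate group, and C8 bears H8. The ring carbon next to C3 bears the propoxy group, and the ring carbon next to C8 bears the nitrogen of the other ring. In the acetate group, C5 carries both O7 and the carbonyl oxygen O6. H8 is bonded to C8 on the left of the arrow and to O6 on the right, where acetic acid stands beside the ring compound with its new double bond.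

Two of the three bonds exist on the left of the arrow, and the computed structure shows C3-O7 of length 1.44 Å at the path's reactant end and a C8-H8 distance of 1.09 Å at the reactant end of the path. How long are the bonds that change at the transition state? The calculation finds 1.23 Å for O6-H8 and 1.90 Å for C3-O7 and 1.37 Å for C8-H8 at the saddle point. On the right of the arrow, acetic acid has an O6-H8 separation of 0.97 Å in the path's last minimum.

How far has each bond changed at the transition state? For this question, the bond orders are Wiberg's, from GFN2-xTB. The three bonds that form or break carry an O6-H8 bond order of 0.42 at the saddle point, a C3-O7 bond order of 0.40 and a C8-H8 bond order of 0.40. The bonds within the acetate group show a C5-O6 bond order of 1.42 and an O7-C5 bond order of 1.46. In the ring, the calculation gives a C8-C3 bond order of 1.35.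

How high is the step, and where does it finish? Energies and geometries were produced by OrbMol v2 (a neural network potential). The potential stands in for ωB97M-V with def2-TZVPD. Every electronic energy carries a correction from a small network trained on similar steps at the potential's target DFT level. In what follows, gas-phase electronic energy is meant, measured from the reactant-side minimum. The calculation puts this step at a barrier of 46.0 kcal/mol. The products come with a 5.3 kcal/mol reaction energy, from one end of the path to the other, where the products remain together as one complex. The path was traced from a single starting conformer. Electronic energies hold no zero-point energy, while a hydrogen moves in this step.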